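At the reactant end of the path no bond has started to change, and two separate molecules are present: `ClC#[N+][N-]c1ccccc1` and `CC#CSC`. The reaction as drawn, with labels on the reacting atoms, is `Cl[C:4]#[N+:1][N-:8]c1ccccc1.CS[C:7]#[C:6]C>>CS[c:7]1[c:4](Cl)[n:1][n:8](-c2ccccc2)[c:6]1C`. As drawn, from left to right, this step is a 1,3-dipolar cycloaddition of a nitrile imine to an alkyne.

In the first molecule a chain of three heavy atoms carries the reacting centres. C4 bears the chlorine and is drawn with a triple bond to N1, which carries a formal positive charge. N1 is joined to N8, which carries a formal negative charge and bears the phenyl ring. In the second molecule C7 and C6 are joined by a triple bond; C7 bears the methylthio group through its sulfur, and C6 bears a methyl group.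

The product is drawn with a ring of five atoms. Read round the ring, the atoms stand in the sequence C7, C4, N1, N8, C6, and back to C7. The chlorine remains on C4, the methylthio group on C7, the methyl group on C6 and the phenyl ring on N8, outside the new ring. Two bonds form: C4-C7 and N8-C6. The drawing thus fixes which end of each molecule meets which: the carbon with the chlorine meets the carbon with the sulfur, and the nitrogen with the phenyl ring meets the carbon with the methyl group. N1 stands between C4 and N8 in both drawings.

Unless something else is named, an energy here is an electronic energy at B3LYP-D3(BJ)/def2-SVP in the gas phase, and a barrier is counted from the complex of the two partners. The bond orders are of Wiberg's kind, in the IAO basis. The path has a single stage.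

Where on this path does the transition state lie? The transition state lies at 17% of the stretch of the path in which the bonds change. How high does it stand? The calculation gives a barrier of 8.9 kcal/mol in electronic energy above the complex of the two partners at B3LYP-D3(BJ)/def2-SVP in the gas phase. Beside it stands a barrier of 10.8 kcal/mol in electronic energy above the complex of the two partners at ωB97M-V/def2-TZVP//B3LYP-D3(BJ)/def2-SVP in the gas phase. How far have the two forming bonds come at this saddle point? The two forming bonds have made 13% of their change in bond order at the transition state, on average: by that measure (under 40% early, over 60% late) it is early; where it lies on the way, in per cent of the stretch, is another measure.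

The atom pairs to look at along the way are C4 with C7 and N8 with C6. 24% into the stretch of the path in which the bonds change, the electronic energy at B3LYP-D3(BJ)/def2-SVP in the gas phase stands at 8.4 kcal/mol above the complex of the two partners; C4-C7 is 2.26 Å long (bond order 0.28), N8-C6 is 2.48 Å long (0.19). Then the same pairs, C4 with C7 and N8 with C6, come up once again. 97% into that stretch the energy stands at -79.0 kcal/mol; C4-C7 is 1.45 Å long (bond order 1.21), N8-C6 is 1.42 Å long (1.15).

At 97% of that stretch the path is not yet at its end: the energy there lies 25.0 kcal/mol above the minimum at the product end of the path. The calculation has a reaction energy in electronic energy between the minima at the two ends of the path at B3LYP-D3(BJ)/def2-SVP in the gas phase that comes to -104.0 kcal/mol.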